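The forecaster judged the two molecules in `[H]/N=[C:2](\C)[N:8](C)[CH:7]=[CH2:9].[H][H]>>[H]/N=[CH:2]\C.C/[N:8]=[CH:7]/[CH3:9]` poorly matched for an easy reaction. Partner A is `[H][H]`, which bears Ha and Hb, and partner B is `[H]/N=[C:2](\C)[N:8](C)[CH:7]=[CH2:9]`, which bears C2, C7, N8 and C9. C2 carries a methyl group and a doubly bound nitrogen with its hydrogen, and N8 carries a methyl group and the vinyl group that ends in C9. Reading the drawing, C2-Hb and C9-Ha form while Ha-Hb and N8-C2 break; C9-C7 drops to a single bond and C7-N8 rises to a double bond. The reacting atoms make up a ring of six atoms at the transition state.

The forecaster argued that the hydrogen-hydrogen bond was strong and nonpolar. The forecaster reasoned that N8-C2 would be costly to stretch, because the nitrogen lone pair was shared with the neighbouring carbon-nitrogen double bond. The forecaster thought the gains from the new carbon-hydrogen bonds and the new imine would arrive only after heavy reorganisation. The forecaster concluded that so much simultaneous stretching would govern the barrier, and it guessed a figure for that barrier. The forecaster expected the hydrogen molecule to be nearly severed before either new carbon-hydrogen bond gave much back. The forecaster pictured a central transition state with both forming bonds stretched out, and it guessed a distance for each. The forecaster reasoned that hydride-like delivery to the electrophilic carbon C2 would lead the motion, so C9-Ha should be a little longer than C2-Hb.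

The calculation locates a saddle point with a single imaginary frequency of 1486i cm-1, and the path runs in one stage. With that saddle point in hand, a working chemist asks how high the climb is. Unless something else is named, an energy here is an electronic energy at ωB97M-V/def2-TZVP on geometries from B3LYP-D3(BJ)/def2-SVP in the gas phase, and a barrier is counted from the complex of the two partners. In the calculation, the barrier in electronic energy above the complex of the two partners in the gas phase, always with the saddle point and the minima on both sides as optimised at B3LYP-D3(BJ)/def2-SVP, comes to 52.7 kcal/mol at B3LYP-D3(BJ)/def2-SVP, 58.8 kcal/mol at M06-2X/def2-TZVP and 58.1 kcal/mol at ωB97M-V/def2-TZVP. The blind forecast of 47.0 kcal/mol for the barrier in electronic energy above the complex of the two partners at ωB97M-V/def2-TZVP//B3LYP-D3(BJ)/def2-SVP in the gas phase was 11.1 kcal/mol too low.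

Next comes the question of where that energy is spent. The electronic distortion energy of partner A at B3LYP-D3(BJ)/def2-SVP in the gas phase, 22.6 kcal/mol, is smaller than that of partner B, 44.8 kcal/mol. Against that cost stands an electronic interaction energy of -12.4 kcal/mol between the two distorted partners at the transition state at B3LYP-D3(BJ)/def2-SVP in the gas phase. The frontier orbitals can be paired one way round and then the other. The gap from the HOMO of partner A to the LUMO of partner B at B3LYP-D3(BJ)/def2-SVP, 11.5 eV, is larger than the gap from the HOMO of partner B to the LUMO of partner A at B3LYP-D3(BJ)/def2-SVP, 7.7 eV.

Now the bonds at the saddle point. Dihydrogen enters with Ha-Hb at 0.77 Å at the reactant end of the path, and the saddle point has Ha-Hb at 1.07 Å at the transition state. Partner B enters with N8-C2 at 1.39 Å at the reactant end of the path, and the saddle point has N8-C2 at 1.51 Å at the transition state. The practical reader cares most about the two new bonds to carbon. At C2 the incoming hydrogen sits with C2-Hb at 1.47 Å. The forecast of 1.50 Å for C2-Hb was 0.03 Å too long, which counts as a hit. At the vinyl end the optimised structure has C9-Ha at 1.34 Å. The forecast of 1.58 Å for C9-Ha was 0.24 Å too long. The guess that delivery to C2 would lead, leaving C9-Ha longer than C2-Hb, does not hold: C9-Ha is the shorter of the two.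

That leaves the way the work is shared out around the ring. The bond orders are of Wiberg's kind, in the IAO basis and the charges are IAO charges, at B3LYP-D3(BJ)/def2-SVP. Partner A has given up 0.07 e of charge at the transition state, and partner B has taken up 0.07 e of charge at the transition state. Ha-Hb stands at 65% of its change in bond order at the transition state, and C9-Ha stands at 55% of its change in bond order. C2-Hb stands at 48% of its change in bond order, and N8-C2 stands at 21% of its change in bond order. The bond order of Ha-Hb at the transition state, 0.34, is smaller than that of N8-C2, 0.89. On average the four forming and breaking bonds stand at 47% of their change in bond order at the transition state, with a synchronicity of 0.82 at the transition state. The blind forecast that the transition state would be central holds: the saddle point is central.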